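How high is the barrier for this step, and what does its transition state look like?

Let us begin with what the forecaster could see: the structures, the bonds that change, the level and the medium. It could see no number of the calculation. The step as drawn is `[N-:7]=[N+:2]=[O:1].C/[CH:9]=[CH:4]\C=O>>C[C@H:9]1[N:7]=[N:2][O:1][C@H:4]1C=O`. As drawn, from left to right, this step is a 1,3-dipolar cycloaddition of nitrous oxide to an alkene. Partner A is `[N-:7]=[N+:2]=[O:1]`, which bears O1, N2 and N7, and partner B is `C/[CH:9]=[CH:4]\C=O`, which bears C4 and C9. Read the drawing of partner B with care: C4 carries the aldehyde group, C9 carries the methyl group, and the two are joined by the double bond. Two new bonds must form, O1-C4 and N7-C9, and C4-C9 and O1-N2 each drop to a single bond. The product is a five-membered ring made of O1, N2, N7, C9 and C4.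

From there the forecaster went on by reasoning alone. The forecaster reasoned that partner A was very stable, with a deep-lying occupied orbital and a poorly matched empty orbital. It thought that additions of such a partner would be intrinsically slow. The forecaster argued that the aldehyde group would lower the empty orbital of partner B. That should help the filled orbital of partner A interact and bring the barrier somewhat under that of a plain alkene. It also expected a loosely bound complex of the two partners to sit a bit below the separated molecules. Counting from that complex should add a small amount to the barrier.

For the geometry, the forecaster judged C9 to be the electrophilic end of the conjugated system. It thought N7 the more nucleophilic end of partner A, probably mistakenly, since in nitrous oxide that end is usually taken to be the oxygen. On the forecaster's premise, N7-C9 should be the leading bond at the transition state, and O1-C4 should trail it at a clearly greater distance. The forecaster concluded that the addition would be strongly exothermic yet sluggish and that the transition state would stand roughly midway along the path. The forecaster guessed one figure for the barrier and one for each of the two forming lengths.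

Now to the calculation, one item at a time. Take the new carbon-nitrogen bond. The calculation gives N7-C9 at 1.48 Å at the product end of the path, set against N7-C9 at 1.88 Å at the transition state. The forecast of 2.05 Å for N7-C9 turned out 0.17 Å too long.

Turn to the new carbon-oxygen bond. Its two computed lengths are O1-C4 at 1.43 Å at the product end of the path and O1-C4 at 2.11 Å at the transition state. The forecast of 2.35 Å for O1-C4 turned out 0.24 Å too long.

Lengths alone leave open how far each bond has come. Bond orders speak to that, and the bond orders are of Wiberg's kind, in the IAO basis and the charges are IAO charges, at B3LYP-D3(BJ)/def2-SVP. The optimised saddle point has N7-C9 with a bond order of 0.51 at the transition state and O1-C4 with a bond order of 0.32. Within the partners the same structure shows O1-N2 with a bond order of 1.40, C4-C9 with a bond order of 1.37 and N7-N2 with a bond order of 2.04. As a share of the whole path, N7-C9 has made 53% of its change in bond order, and O1-C4 has made 34% of its change in bond order. The two forming bonds have made 43% of their change in bond order on average. The blind forecast that the transition state would be central holds: this is a central transition state. Along the path the bonds change in one stage.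

What passes between the partners on the way there? Partner A has taken up 0.13 e of charge at the transition state, and partner B has given up 0.13 e of charge at the transition state.

That leaves the energy, and what follows is electronic energy at ωB97M-V/def2-TZVP on geometries from B3LYP-D3(BJ)/def2-SVP in the gas phase, with each barrier counted from the complex of the two partners, wherever nothing else is named. Bending each partner into its shape at the saddle point has a price. The electronic distortion energy of partner A at B3LYP-D3(BJ)/def2-SVP in the gas phase, 36.2 kcal/mol, is larger than that of partner B, 10.4 kcal/mol. Against that price stands an electronic interaction energy of -21.1 kcal/mol between the two distorted partners at the transition state at B3LYP-D3(BJ)/def2-SVP in the gas phase. The overall balance of the step is a -6.4 kcal/mol reaction energy at ωB97M-V/def2-TZVP//B3LYP-D3(BJ)/def2-SVP in the gas phase, in electronic energy, between the minima at the two ends of the path. For the climb itself, one figure is a 25.6 kcal/mol barrier at B3LYP-D3(BJ)/def2-SVP in the gas phase, in electronic energy, above the separated molecules. The figure to hold on to is a 33.6 kcal/mol barrier at ωB97M-V/def2-TZVP//B3LYP-D3(BJ)/def2-SVP in the gas phase, in electronic energy, above the complex of the two partners. The blind forecast of 27.0 kcal/mol for the barrier in electronic energy above the complex of the two partners at ωB97M-V/def2-TZVP//B3LYP-D3(BJ)/def2-SVP in the gas phase turned out 6.6 kcal/mol too low.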